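`C[C:9]1=[CH:4][C:7](=O)[C@@:8]1(C)C(F)F`

A methyl group and a difluoromethyl group sit on C8, the quaternary carbon next to the carbonyl carbon C7. A second methyl group sits on C9, which is doubly bonded to C4, and C4 carries one hydrogen. The ring as drawn has four members. With labels on the reacting atoms, the step is `C[C:9]1=[CH:4][C:7](=O)[C@@:8]1(C)C(F)F>>C/[C:9]([CH:4]=[C:7]=O)=[C:8](/C)C(F)F`. As drawn, from left to right, this step is an electrocyclic ring opening of a cyclobutenone to a vinylketene. C7-C8 breaks. C7-C4 rises to a double bond, C9-C8 rises to a double bond, and C4-C9 drops to a single bond.

The forecaster pictured the methyl group on C8 swinging inward toward the ketene arm. It reasoned that this inward motion would cost energy. The forecaster argued that the difluoromethyl group would lack the help of a lone-pair donor. The forecaster thought that a fully substituted carbon in a small ring should ease the opening. The forecaster concluded that the barrier would sit slightly above that of a bare cyclobutenone. For the reaction energy, one would expect the opened ring and the new conjugated, tetrasubstituted alkene to favour the product. The forecaster reasoned that a ketene would be less stable than a ketone. It also reasoned that the inward methyl group would leave a residual cost in the open form. The forecaster concluded that these effects would roughly cancel and leave the opening slightly downhill.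

Energies are given in electronic energy at ωB97M-V/def2-TZVP//B3LYP-D3(BJ)/def2-SVP in the gas phase, unless something else is named, and a barrier is counted from the reactant at its lowest located minimum. The calculation finds a barrier in electronic energy above the reactant at its lowest located minimum at ωB97M-V/def2-TZVP//B3LYP-D3(BJ)/def2-SVP in the gas phase that comes to 32.6 kcal/mol. The blind forecast of 30.0 kcal/mol for the barrier in electronic energy above the reactant at its lowest located minimum at ωB97M-V/def2-TZVP//B3LYP-D3(BJ)/def2-SVP in the gas phase was 2.6 kcal/mol too low.

This saddle point can be quoted in several kinds of energy. Zero-point energy comes first, with a barrier in electronic energy with zero-point energy above the reactant at its lowest located minimum at ωB97M-V/def2-TZVP//B3LYP-D3(BJ)/def2-SVP in the gas phase that comes to 30.9 kcal/mol. Enthalpy comes next, with a barrier in enthalpy above the reactant at its lowest located minimum at ωB97M-V/def2-TZVP//B3LYP-D3(BJ)/def2-SVP in the gas phase that comes to 30.9 kcal/mol. The harmonic treatment of the vibrations then yields a barrier in free energy (harmonic, 1 atm) above the reactant at its lowest located minimum at ωB97M-V/def2-TZVP//B3LYP-D3(BJ)/def2-SVP in the gas phase that comes to 30.6 kcal/mol.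

The treatment of low modes after Grimme gives each vibration an entropy between that of a harmonic oscillator and that of a free rotor, closer to the rotor the softer the vibration, while zero-point energy and enthalpy stay harmonic. With this treatment the calculation arrives at a barrier in free energy (low modes after Grimme, 1 atm) above the reactant at its lowest located minimum at ωB97M-V/def2-TZVP//B3LYP-D3(BJ)/def2-SVP in the gas phase that comes to 30.8 kcal/mol. The change of standard state comes last, and the harmonic treatment there gives a barrier in free energy (harmonic, 1 M) above the reactant at its lowest located minimum at ωB97M-V/def2-TZVP//B3LYP-D3(BJ)/def2-SVP in the gas phase that comes to 30.6 kcal/mol. Its counterpart with the softened modes is a barrier in free energy (low modes after Grimme, 1 M) above the reactant at its lowest located minimum at ωB97M-V/def2-TZVP//B3LYP-D3(BJ)/def2-SVP in the gas phase that comes to 30.8 kcal/mol.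

The step leads to the open product. The opening has a reaction energy of 6.1 kcal/mol in electronic energy between the minima at the two ends of the path at ωB97M-V/def2-TZVP//B3LYP-D3(BJ)/def2-SVP in the gas phase. The path also shows a reaction energy of 4.2 kcal/mol in electronic energy between the minima at the two ends of the path at B3LYP-D3(BJ)/def2-SVP in the gas phase. The two sides show a reaction energy of 4.3 kcal/mol in electronic energy between the separate, relaxed molecules of the two sides at ωB97M-V/def2-TZVP//B3LYP-D3(BJ)/def2-SVP in the gas phase. The blind forecast of -2.0 kcal/mol for the reaction energy in electronic energy between the separate, relaxed molecules of the two sides at ωB97M-V/def2-TZVP//B3LYP-D3(BJ)/def2-SVP in the gas phase was 6.3 kcal/mol too low.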